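`C[N:2]=[CH2:6].[H]/N=[CH:5]\[CH3:8]`

Bonds to make and break, by label: C6-H8 and N2-H5 against C8-H8 and C5-H5, in `C[N:2]=[CH2:6].[H]/N=[CH:5]\[CH3:8]>>C[NH:2][CH3:6].N=[C:5]=[CH2:8]`. A carbon-hydrogen bond forms, a hydrogen-nitrogen bond forms, two carbon-hydrogen bonds break, a carbon-carbon single bond becomes a double bond and a carbon-nitrogen double bond becomes a single bond: this step and the other members of its class, steps that start from two molecules, taken from a public data set and computed anew, share this pattern of bonds. In the steps of one class the same bonds change and the same ones share an atom; the members have at most 9 non-hydrogen atoms.

Note to self on who is who. One molecule is an imine: N2 carries a methyl group and a double bond to C6, a methylene end. The other is ethanimine: its nitrogen carries one hydrogen and a double bond to C5, C5 carries H5, and a single bond joins C5 to C8, a methyl carbon with H8 among its three hydrogens. Both hydrogens in play start on this second molecule, on neighbouring carbons. H8 goes over to the methylene end: C8-H8 breaks and C6-H8 forms. H5 goes over to the imine nitrogen: C5-H5 breaks and N2-H5 forms. C6-N2 drops to a single bond, and C8-C5 rises to a double bond. At the saddle point the reacting atoms C6, H8, C8, C5, H5 and N2 form a ring of six atoms. Out come dimethylamine, where N2 now bears the former H5 and C6 is a methyl group, and ketenimine, where C5 bears no hydrogen and C8 is a methylene end.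

Both barriers count from the separated molecules, at B3LYP-D3(BJ)/def2-SVP in the gas phase, with geometries and harmonic frequencies of that level; in this class two molecules meet at the saddle point. The zero-point energy is the vibrational energy left at absolute zero; the saddle point's share less the starting point's is added to the electronic barrier. For this step the calculation gives 54.8 kcal/mol in electronic energy and 51.7 kcal/mol with zero-point energy: its correction is -3.1 kcal/mol. 43 steps of the class are counted: their median correction is -3.1 kcal/mol, and four of five run from -3.8 kcal/mol to -2.5 kcal/mol; this step's correction lies inside that range. Taking 3.1 kcal/mol off the electronic barrier of each of these steps gave the one with zero-point energy to within 0.7 kcal/mol in at least four cases in five: the margin to keep. Applied here the rule yields 51.7 kcal/mol, the calculation 51.7 kcal/mol; that leaves 0.0 kcal/mol, which is inside the margin. On the same geometries the more reliable ωB97M-V/def2-TZVP gives this step an electronic barrier of 66.2 kcal/mol.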